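I start from the drawing: `C/[N:5]=[C:1](\C)[O:2][c:8]1cccc(C2CC2)c1>>C[N:5]([C:1](C)=[O:2])[c:8]1cccc(C2CC2)c1`. N5 carries a methyl group and is double-bonded to C1. C1 carries a second methyl group and is single-bonded to O2. O2 is bonded to C8, a carbon of a benzene ring. That ring also carries a cyclopropyl group, meta to C8.

Now I compare the two sides. On the right, C8 is bonded to N5. C8-N5 forms and C8-O2 breaks. The benzene ring has moved from oxygen to nitrogen, and the cyclopropyl group has stayed where it was on the ring. O2-C1 rises to a double bond, and C1-N5 drops to a single bond. I now have an amide carbonyl at C1.

The step drawn here, read from left to right, is a Chapman rearrangement.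

The saddle point and the minima on both sides were optimised at B3LYP-D3(BJ)/def2-SVP. I keep those structures and change only the level of the energy. Two questions are open. How high is this saddle point? How much does that figure depend on the level? What follows is electronic energy at B3LYP-D3(BJ)/def2-SVP in the gas phase wherever nothing else is named, with each barrier counted from the reactant at its lowest located minimum.

I take the shifts now, one basis set at a time. Two of the levels share a basis set, and I begin with those. Going from B3LYP-D3(BJ)/def2-SVP to M06-2X/6-311+G(d,p)//B3LYP-D3(BJ)/def2-SVP, in electronic energy in the gas phase, raises the barrier, counted from the reactant at its lowest located minimum, by 1.9 kcal/mol. I stay on that basis set for the second of the pair. Going from B3LYP-D3(BJ)/def2-SVP to ωB97X-D/6-311+G(d,p)//B3LYP-D3(BJ)/def2-SVP, in electronic energy in the gas phase, moves the barrier, counted from the reactant at its lowest located minimum, by 0.6 kcal/mol, which counts as about the same. Now I turn to the other basis set, again with two levels. Going from B3LYP-D3(BJ)/def2-SVP to ωB97M-V/def2-TZVP//B3LYP-D3(BJ)/def2-SVP, in electronic energy in the gas phase, moves the barrier, counted from the reactant at its lowest located minimum, by 0.9 kcal/mol, which counts as about the same. One level remains. Going from B3LYP-D3(BJ)/def2-SVP to PBE0-D3(BJ)/def2-TZVP//B3LYP-D3(BJ)/def2-SVP, in electronic energy in the gas phase, lowers the barrier, counted from the reactant at its lowest located minimum, by 2.8 kcal/mol.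

Next come the barriers themselves, in that order. My starting point is a barrier of 41.2 kcal/mol in electronic energy above the reactant at its lowest located minimum at B3LYP-D3(BJ)/def2-SVP in the gas phase. I write beside it a barrier of 43.1 kcal/mol in electronic energy above the reactant at its lowest located minimum at M06-2X/6-311+G(d,p)//B3LYP-D3(BJ)/def2-SVP in the gas phase. Its partner on that basis set gives a barrier of 40.6 kcal/mol in electronic energy above the reactant at its lowest located minimum at ωB97X-D/6-311+G(d,p)//B3LYP-D3(BJ)/def2-SVP in the gas phase. On the other basis set I note a barrier of 40.3 kcal/mol in electronic energy above the reactant at its lowest located minimum at ωB97M-V/def2-TZVP//B3LYP-D3(BJ)/def2-SVP in the gas phase. The last entry is a barrier of 38.4 kcal/mol in electronic energy above the reactant at its lowest located minimum at PBE0-D3(BJ)/def2-TZVP//B3LYP-D3(BJ)/def2-SVP in the gas phase.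

One question remains: what separates the two ends of the step? I begin again at the level of the geometry, with a -21.3 kcal/mol reaction energy in electronic energy between the separate, relaxed molecules of the two sides at B3LYP-D3(BJ)/def2-SVP in the gas phase. The calculation then has a -21.2 kcal/mol reaction energy in electronic energy between the separate, relaxed molecules of the two sides at M06-2X/6-311+G(d,p)//B3LYP-D3(BJ)/def2-SVP in the gas phase. I add a -23.7 kcal/mol reaction energy in electronic energy between the separate, relaxed molecules of the two sides at ωB97X-D/6-311+G(d,p)//B3LYP-D3(BJ)/def2-SVP in the gas phase. On the other basis set there is a -21.2 kcal/mol reaction energy in electronic energy between the separate, relaxed molecules of the two sides at ωB97M-V/def2-TZVP//B3LYP-D3(BJ)/def2-SVP in the gas phase. I close the list with a -21.7 kcal/mol reaction energy in electronic energy between the separate, relaxed molecules of the two sides at PBE0-D3(BJ)/def2-TZVP//B3LYP-D3(BJ)/def2-SVP in the gas phase.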